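Start with the bonds you must make and break in `CO[C:10]1=[CH:5][CH2:1][CH2:11][CH:7]=[C:13]1C.N#C/[CH:3]=[CH:2]\C#N>>CO[c:10]1[cH:5][cH:1][cH:11][cH:7][c:13]1C.N#C[CH2:3][CH2:2]C#N`: H1-C3 and H11-C2 form, while H1-C1 and C11-H11 break. The step drawn here, read from left to right, is a transfer of two hydrogens from a dihydroarene to an alkene, drawn as one step. What does the molecule on the left look like? Go round its six-membered carbon ring and you pass C10, C5, C1, C11, C7 and C13, then return to C10. You will find two double bonds in that ring, C10-C5 and C7-C13, and C10 is bonded directly to C13. C10 carries a methoxy group and C13 carries a methyl group. The reacting atoms of this ring are C1 and C11, two neighbouring methylene carbons. H1 is one of the two hydrogens on C1, and H11 is one of the two on C11. Their other ring neighbours, C5 and C7, bear one hydrogen each. And the second molecule? It is an open-chain alkene with the double bond C3-C2. C3 and C2 each bear one hydrogen and one cyano group, and the two cyano groups stand cis across that double bond. What do you have on the right? The six-membered ring is now a benzene ring, in which C1-C5, C1-C11 and C11-C7 gain double-bond character, and C1 and C11 bear one hydrogen each. In the open chain, C3-C2 drops to a single bond, and C3 and C2 are now methylene carbons, with the former H1 on C3 and the former H11 on C2. Barriers from the separated molecules, in electronic energy, in the gas phase, on geometries optimised at B3LYP-D3(BJ)/def2-SVP. This step's barrier is 25.5 kcal/mol at M06-2X/def2-TZVP and 27.3 kcal/mol at ωB97M-V/def2-TZVP: it moves by +1.8 kcal/mol. The moves of 50 steps computed alike in its class have the median +1.3 kcal/mol; the middle eight tenths reach from +0.9 kcal/mol to +1.7 kcal/mol: this step lies over the upper end of that span. Take the barrier at M06-2X/def2-TZVP of a next step computed alike and add the median of its class; the barrier at ωB97M-V/def2-TZVP should lie within 0.4 kcal/mol of that: eight of ten or more of the counted steps lay inside. Taken as it is, this step's barrier at M06-2X/def2-TZVP misses the one at ωB97M-V/def2-TZVP by 1.8 kcal/mol; the median puts the sum at 26.8 kcal/mol, a distance of 0.5 kcal/mol: outside the allowance. This step belongs to the 50 steps counted.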